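`C[S:3][O:7][CH2:9][C:6]#[C:1]c1cccc(F)c1`

Groups at the reacting atoms: S3 carries a methyl group and a single bond to O7, O7 is tied to the methylene carbon C9, C9 is bonded to the alkyne carbon C6, and the other alkyne carbon, C1, carries a phenyl ring with fluorine meta to the attachment point. The step as drawn: `C[S:3][O:7][CH2:9][C:6]#[C:1]c1cccc(F)c1>>C[S@@:3](=[O:7])[C:1](c1cccc(F)c1)=[C:6]=[CH2:9]`. The step drawn here, read from left to right, is a [2,3]-sigmatropic rearrangement of a propargylic sulfenate to an allenyl sulfoxide. Left side: one open chain, with the methyl-capped sulfur at one end, the aryl ring at the other, and a carbon-carbon triple bond between C1 and C6. Right side: one molecule again, branched at C1. New on the product side is C1-S3, which attaches sulfur directly to the carbon holding the aryl ring. Gone is C9-O7, and C9 is now a terminal methylene with two hydrogens. C1-C6 drops to a double bond, C6-C9 rises to a double bond, and C6 carries no substituent, just those two double bonds. O7-S3 rises to a double bond, with O7 now a terminal oxygen on sulfur. S3 has methyl, O7 and C1 as its partners and is drawn with a defined configuration. The reacting atoms S3, O7, C9, C6 and C1 form a ring of five atoms at the transition state. Electronic energies in the gas phase are used throughout; the geometries come from B3LYP-D3(BJ)/def2-SVP and stay the same at both levels; a reaction energy is the difference between the reactant and the product, each at its lowest located minimum. This step's reaction energy is 6.4 kcal/mol at B3LYP-D3(BJ)/def2-SVP and -5.4 kcal/mol at B3LYP-D3(BJ)/def2-TZVP: the reaction energy shifts by -11.8 kcal/mol; the reaction energy's sign turns between the two levels. Within the class, over 138 counted steps, the shift has a median of -11.8 kcal/mol, eight of ten from -13.0 kcal/mol to -11.2 kcal/mol; among those counted, this step lies inside that span. With a further step of this class in hand, the class's rule gives that step's reaction energy at B3LYP-D3(BJ)/def2-TZVP as the one at B3LYP-D3(BJ)/def2-SVP less 11.8 kcal/mol, with a margin of 1.2 kcal/mol (how far that span reaches from its median); the margin tells how well the one level can stand in for the other in this class, not how accurate either is. Worked on this step, 6.4 kcal/mol less 11.8 kcal/mol makes -5.4 kcal/mol: the value at B3LYP-D3(BJ)/def2-TZVP, to the tenth; without the median shift the two values lie 11.8 kcal/mol apart.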